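`C[Si](C)(C)C[CH2:4][CH2:7][O:9][CH:3]=[O:6]`

C4 carries the trimethylsilylmethyl group and C7 carries the ester oxygen O9, while C3 is a formyl carbon with hydrogen as its only substituent beyond the two oxygens. The step is drawn as `C[Si](C)(C)C[CH2:4][CH2:7][O:9][CH:3]=[O:6]>>C[Si](C)(C)C[CH:4]=[CH2:7].[O:9]=[CH:3][OH:6]`. The step drawn here, read from left to right, is an ester pyrolysis (syn elimination of an acid from a carboxylic or carbonic ester). On the left stands one molecule, `C[Si](C)(C)C[CH2:4][CH2:7][O:9][CH:3]=[O:6]`, a formate ester whose alcohol part is a three-carbon chain ending in the trimethylsilyl group. On the right stand two molecules: allyltrimethylsilane, `[CH2:7]=[CH:4]C[Si](C)(C)C`, and formic acid, `[O:9]=[CH:3][OH:6]`. The new bond on the product side is H4-O6, which joins one of the two hydrogens of C4 to the carbonyl oxygen of the ester. Gone are H4-C4 and C7-O9, the second of these being the link between the chain and the ester group. C4-C7 rises to a double bond, the alkene of allyltrimethylsilane. O9-C3 rises to a double bond and C3-O6 drops to a single bond, with the two oxygens exchanging their roles: O9, the ester oxygen of the reactant, is the carbonyl oxygen of the acid, and O6 carries its hydroxyl hydrogen. At the transition state the reacting atoms H4, C4, C7, O9, C3 and O6 form a ring of six atoms. Energies, geometries and harmonic frequencies alike come from B3LYP-D3(BJ)/def2-SVP, gas phase; both reaction energies are differences between the separate, relaxed molecules of the two sides, product side less reactant side; in this class one molecule becomes two; 298.15 K, every species an ideal gas at 1 atm. For this step the calculation gives a reaction energy of 19.1 kcal/mol in electronic energy and of 3.0 kcal/mol in free energy: its correction is -16.1 kcal/mol. One molecule ends as two, so vibration has turned into free motion: the entropy term alone comes to -13.2 kcal/mol; the rest of the correction, -2.9 kcal/mol, is zero-point energy and thermal enthalpy. Leaving the class aside and counting all 8,144 computed steps in which one molecule becomes two, none larger than 24 non-hydrogen atoms, the median correction is -15.1 kcal/mol, four in five from -17.1 kcal/mol to -13.3 kcal/mol; where no class is known, take 15.1 kcal/mol off the electronic reaction energy and keep a margin of 2.0 kcal/mol. The margin is too narrow for some kinds of splitting, though, which take off about 18 kcal/mol. -14.9 kcal/mol is the median correction of 226 counted steps of this one class; four in five of them lie from -15.9 kcal/mol to -14.0 kcal/mol; this step's own correction lies under that range. The reaction energy in free energy of a further step of this class is estimated by its electronic reaction energy less 14.9 kcal/mol, the margin being 1.0 kcal/mol, as far as that range reaches from the median; what the margin covers is the correction's spread, not the error of a reaction energy. On this step the coarser rule gives 4.0 kcal/mol against 3.0 kcal/mol computed: 1.0 kcal/mol apart, inside the coarser rule's margin of 2.0 kcal/mol. With the class's median instead, 19.1 kcal/mol less 14.9 kcal/mol makes 4.2 kcal/mol, 1.2 kcal/mol away from the computed 3.0 kcal/mol, outside the class's margin of 1.0 kcal/mol; here the coarser rule comes nearer.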